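`Fc1ccccc1[C:1]#[N+:2][N-:5][C:7](C1CC1)=[O:3]`

What can be said before any calculation? Only what the drawing carries, so start there. C1 bears a benzene ring with a fluorine on the ring carbon next to the point of attachment, and C1 is drawn with a triple bond to N2. N2 has the formal plus charge, and N5 beside it has the formal minus charge. C7 bears a cyclopropyl group and a double bond to O3. The reaction as drawn is `Fc1ccccc1[C:1]#[N+:2][N-:5][C:7](C1CC1)=[O:3]>>Fc1ccccc1-[c:1]1[o:3][c:7](C2CC2)[n:5][n:2]1`. As drawn, from left to right, this step is a ring closure of an N-acyl nitrile imine to a 1,3,4-oxadiazole.

The product holds a five-membered ring with two nitrogens and one oxygen, and it carries both the fluorinated benzene ring and the cyclopropyl group. Which bond has to form? C1-O3 forms, and the drawing shows no bond that breaks. C1-N2 drops to a double bond, C7-O3 drops to a single bond, and N5-C7 rises to a double bond. The formal charges are gone from the product.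

That leaves what the drawing cannot tell. How high is the barrier to this closure? How much energy does the step release? And how much does each number depend on the level of theory? The saddle point and the minima on both sides were optimised at B3LYP-D3(BJ)/def2-SVP, and every other level here is a single point on those geometries. What follows is electronic energy at B3LYP-D3(BJ)/def2-SVP in the gas phase, with each barrier counted from the reactant at its lowest located minimum, wherever nothing else is named.

So, how high is the saddle point? The calculation gives a barrier of 7.5 kcal/mol above the reactant at its lowest located minimum, in electronic energy at B3LYP-D3(BJ)/def2-SVP in the gas phase. The step comes out with a reaction energy that comes to -29.4 kcal/mol between the reactant and the product, each at its lowest located minimum, in electronic energy at B3LYP-D3(BJ)/def2-SVP in the gas phase.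

A sceptic now asks what becomes of these numbers. Take B3LYP-D3(BJ)/6-31G(d) on the same geometries. On those geometries the calculation brings a barrier of 5.7 kcal/mol above the reactant at its lowest located minimum, in electronic energy at B3LYP-D3(BJ)/6-31G(d)//B3LYP-D3(BJ)/def2-SVP in the gas phase. For the whole step it brings a reaction energy that comes to -33.0 kcal/mol between the reactant and the product, each at its lowest located minimum, in electronic energy at B3LYP-D3(BJ)/6-31G(d)//B3LYP-D3(BJ)/def2-SVP in the gas phase. How large is the shift in the barrier? In electronic energy in the gas phase, the change from B3LYP-D3(BJ)/def2-SVP to B3LYP-D3(BJ)/6-31G(d)//B3LYP-D3(BJ)/def2-SVP lowers the barrier, counted from the reactant at its lowest located minimum, by 1.8 kcal/mol.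

The next single point on those geometries uses ωB97X-D/def2-TZVP. Here the saddle point stands at a barrier of 7.8 kcal/mol above the reactant at its lowest located minimum, in electronic energy at ωB97X-D/def2-TZVP//B3LYP-D3(BJ)/def2-SVP in the gas phase. The step comes out with a reaction energy that comes to -35.1 kcal/mol between the reactant and the product, each at its lowest located minimum, in electronic energy at ωB97X-D/def2-TZVP//B3LYP-D3(BJ)/def2-SVP in the gas phase. And the shift in the barrier? In electronic energy in the gas phase, the change from B3LYP-D3(BJ)/def2-SVP to ωB97X-D/def2-TZVP//B3LYP-D3(BJ)/def2-SVP moves the barrier, counted from the reactant at its lowest located minimum, by 0.3 kcal/mol: the two values count as about the same.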